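The alkene `COC(=O)[C:3](Cl)=[CH2:9]` has two different ends. C3 bears a chlorine atom and a methyl ester group, attached through the ester's carbonyl carbon, while C9 is a methylene end with two hydrogens. The partner, `FC(F)(F)[C:2](=[O:5])[O:4][OH:7]`, is a peracid: C2 bears a trifluoromethyl group and a doubly bonded oxygen, O5, and is singly bonded to O4. O4 is singly bonded to O7, and O7 carries the hydrogen H7. Written out with its labels, the step is `COC(=O)[C:3](Cl)=[CH2:9].FC(F)(F)[C:2](=[O:5])[O:4][OH:7]>>COC(=O)[C@@:3]1(Cl)[CH2:9][O:7]1.FC(F)(F)[C:2]([OH:5])=[O:4]`.

The step drawn here, read from left to right, is an epoxidation of an alkene by a peracid (the Prilezhaev reaction).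

Three bonds form in this step and two break. The peroxide link is where the change begins on the peracid's side: the O7-O4 bond breaks, and the O7-H7 bond breaks as well. O7 is the oxygen that ends up on the alkene. It bonds to each alkene carbon: C9-O7 forms and C3-O7 forms, and C9-C3 drops to a single bond. H7 stays with the peracid's remains and passes to the carbonyl oxygen, where H7-O5 forms. C2-O5 drops to a single bond, and O4-C2 rises to a double bond, so the two oxygens on C2 have swapped roles. New in the organic product is a three-membered ring of C3, C9 and O7, in which C3 still bears the chlorine atom and the ester group. The other product is the carboxylic acid `[O:4]=[C:2]([OH:5])C(F)(F)F`, with the trifluoromethyl group untouched on C2.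

Counted from the separated molecules: electronic energies, gas phase, geometries from B3LYP-D3(BJ)/def2-SVP throughout. This step's barrier is 11.0 kcal/mol at B3LYP-D3(BJ)/def2-SVP and 12.2 kcal/mol at B3LYP-D3(BJ)/def2-TZVP: it moves by +1.2 kcal/mol. Its class, 176 steps computed alike, has a median of +1.9 kcal/mol for that change, with eight of ten from +0.8 kcal/mol to +3.0 kcal/mol: this step lies inside that span. In eight of ten or more of these steps the class's median, added to the barrier at B3LYP-D3(BJ)/def2-SVP, gave the barrier at B3LYP-D3(BJ)/def2-TZVP to within 1.1 kcal/mol: on a next step of the class computed alike allow for that much. On this step itself 11.0 kcal/mol with the median added gives 12.9 kcal/mol, 0.7 kcal/mol from the 12.2 kcal/mol at B3LYP-D3(BJ)/def2-TZVP: within that allowance; with nothing added the two barriers lie 1.2 kcal/mol apart; this step is one of the 176 steps counted.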